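Take the step as drawn: `Fc1c(F)c(F)c(/[CH:3]=[CH:1]/[CH2:2][SiH3:8])c(F)c1F>>Fc1c(F)c(F)c([C@H:3]([CH:1]=[CH2:2])[SiH3:8])c(F)c1F`. On the left, the silyl group Si8 sits on the methylene carbon C2. C2 is bonded to C1, C1 is joined by a double bond to C3, and C3 bears a hydrogen and the pentafluorophenyl group. On the right, Si8 sits on C3, beside that same pentafluorophenyl group, and C2 has become a terminal methylene end.

Si8-C3 forms and Si8-C2 breaks. C2-C1 rises to a double bond, and C1-C3 drops to a single bond.

The step drawn here, read from left to right, is a 1,3-silyl shift of an allylsilane.

How high is the barrier for this move of the silyl group? Barriers are counted from the reactant at its lowest located minimum; unless something else is named they are given in electronic energy, in the gas phase, at ωB97M-V/def2-TZVP//B3LYP-D3(BJ)/def2-SVP. The calculation finds for this step a barrier in electronic energy above the reactant at its lowest located minimum at ωB97M-V/def2-TZVP//B3LYP-D3(BJ)/def2-SVP in the gas phase that comes to 46.0 kcal/mol.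

What happens to that figure once the molecule's vibrations enter? Zero-point energy is the energy of vibration that a molecule keeps even in its lowest state. With this term the step has a barrier in electronic energy with zero-point energy above the reactant at its lowest located minimum at ωB97M-V/def2-TZVP//B3LYP-D3(BJ)/def2-SVP in the gas phase that comes to 45.0 kcal/mol.

And in enthalpy? Here the step shows a barrier in enthalpy above the reactant at its lowest located minimum at ωB97M-V/def2-TZVP//B3LYP-D3(BJ)/def2-SVP in the gas phase that comes to 44.5 kcal/mol. Going from electronic energy to enthalpy at B3LYP-D3(BJ)/def2-SVP in the gas phase lowers the barrier, counted from the reactant at its lowest located minimum, by 1.5 kcal/mol.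

Where does free energy place the saddle point? The harmonic treatment brings a barrier in free energy (harmonic, 1 atm) above the reactant at its lowest located minimum at ωB97M-V/def2-TZVP//B3LYP-D3(BJ)/def2-SVP in the gas phase that comes to 46.8 kcal/mol. The other treatment of the low modes brings a barrier in free energy (low modes after Grimme, 1 atm) above the reactant at its lowest located minimum at ωB97M-V/def2-TZVP//B3LYP-D3(BJ)/def2-SVP in the gas phase that comes to 46.1 kcal/mol.

What does the standard state do? Under the other standard state, the harmonic treatment has a barrier in free energy (harmonic, 1 M) above the reactant at its lowest located minimum at ωB97M-V/def2-TZVP//B3LYP-D3(BJ)/def2-SVP in the gas phase that comes to 46.8 kcal/mol. With the low modes after Grimme, the same standard state has a barrier in free energy (low modes after Grimme, 1 M) above the reactant at its lowest located minimum at ωB97M-V/def2-TZVP//B3LYP-D3(BJ)/def2-SVP in the gas phase that comes to 46.1 kcal/mol.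

From where is the climb counted? Every figure so far shares the zero named at the outset. The minimum at the reactant end of the path offers a second zero. From it the step has a barrier in electronic energy above the minimum at the reactant end of the path at ωB97M-V/def2-TZVP//B3LYP-D3(BJ)/def2-SVP in the gas phase that comes to 45.9 kcal/mol.

Where does the step lead?

The step has a 4.1 kcal/mol reaction energy in electronic energy between the minima at the two ends of the path at ωB97M-V/def2-TZVP//B3LYP-D3(BJ)/def2-SVP in the gas phase.

It also has a 5.8 kcal/mol reaction energy in electronic energy between the minima at the two ends of the path at B3LYP-D3(BJ)/def2-SVP in the gas phase.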